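Look first at the reactant as drawn, `COC(=O)[C:2]1=[CH:3][C@@H:8]2C[C@@H](C(=O)C(F)(F)F)[C@H:9]1[O:7][C:4]2=O`. C2 carries the methyl ester group and is double-bonded to C3. C3 is bonded to C8, and C8 is bonded to the carbonyl carbon C4. C4 is bonded to O7, O7 is bonded to C9, and C9 is bonded to C2. The trifluoroacetyl group stands on the ring carbon next to C9, and a methylene group links that carbon to C8. The carbocycle has six members, and a two-atom bridge spans it.

Now take the whole step: `COC(=O)[C:2]1=[CH:3][C@@H:8]2C[C@@H](C(=O)C(F)(F)F)[C@H:9]1[O:7][C:4]2=O>>COC(=O)[C:2]1=[CH:9][C@H](C(=O)C(F)(F)F)C[CH:8]=[CH:3]1.O=[C:4]=[O:7]`. As drawn, from left to right, this step is a retro-Diels-Alder loss of carbon dioxide from the bicyclic adduct of a 2-pyrone and an alkene. Compare the two sides, and you see that two bonds break: C8-C4 and C9-O7. Atoms O7 and C4 leave as carbon dioxide, `O=[C:4]=[O:7]`, where O7-C4 rises to a double bond. In the remaining ring, `COC(=O)[C:2]1=[CH:9][C@H](C(=O)C(F)(F)F)C[CH:8]=[CH:3]1`, C2-C9 rises to a double bond, C8-C3 rises to a double bond, and C3-C2 drops to a single bond.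

How high is the barrier to this change, and what do you actually mean by "the barrier"? There is one saddle point here, yet it carries several numbers, and you need to know what each one counts. Fix the terms before any energy: what follows is electronic energy at ωB97M-V/def2-TZVP on geometries from B3LYP-D3(BJ)/def2-SVP in the gas phase wherever nothing else is named, with each barrier counted from the reactant at its lowest located minimum. On that footing, the calculation finds a barrier in electronic energy above the reactant at its lowest located minimum at ωB97M-V/def2-TZVP//B3LYP-D3(BJ)/def2-SVP in the gas phase that comes to 39.1 kcal/mol.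

What happens as you move on from the bare electronic energy? Zero-point energy is the vibrational energy that a molecule keeps even at absolute zero. Include it and you have a barrier in electronic energy with zero-point energy above the reactant at its lowest located minimum at ωB97M-V/def2-TZVP//B3LYP-D3(BJ)/def2-SVP in the gas phase that comes to 36.4 kcal/mol. What comes next? Enthalpy brings a barrier in enthalpy above the reactant at its lowest located minimum at ωB97M-V/def2-TZVP//B3LYP-D3(BJ)/def2-SVP in the gas phase that comes to 36.7 kcal/mol. Go on to free energy and you reach a barrier in free energy (harmonic, 1 atm) above the reactant at its lowest located minimum at ωB97M-V/def2-TZVP//B3LYP-D3(BJ)/def2-SVP in the gas phase that comes to 36.5 kcal/mol. And the low modes? Grimme's treatment of them gives a barrier in free energy (low modes after Grimme, 1 atm) above the reactant at its lowest located minimum at ωB97M-V/def2-TZVP//B3LYP-D3(BJ)/def2-SVP in the gas phase that comes to 36.3 kcal/mol.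

That leaves the standard state, so take each free energy in turn. The harmonic treatment gives a barrier in free energy (harmonic, 1 M) above the reactant at its lowest located minimum at ωB97M-V/def2-TZVP//B3LYP-D3(BJ)/def2-SVP in the gas phase that comes to 36.5 kcal/mol. With Grimme's low modes, you get a barrier in free energy (low modes after Grimme, 1 M) above the reactant at its lowest located minimum at ωB97M-V/def2-TZVP//B3LYP-D3(BJ)/def2-SVP in the gas phase that comes to 36.3 kcal/mol.

Where does the step lead? The step has a -7.0 kcal/mol reaction energy in electronic energy between the minima at the two ends of the path at ωB97M-V/def2-TZVP//B3LYP-D3(BJ)/def2-SVP in the gas phase. The path also has a -9.7 kcal/mol reaction energy in electronic energy between the minima at the two ends of the path at B3LYP-D3(BJ)/def2-SVP in the gas phase.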